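`N#CC/[CH:4]=[S+:7]/[O-:8].C[C:6]#[C:1]Br`

What deserves checking in this step sits in one ring of five reacting atoms: C4, S7 and O8 from one molecule, C1 and C6 from the other. The reaction as drawn is `N#CC/[CH:4]=[S+:7]/[O-:8].C[C:6]#[C:1]Br>>C[C:6]1=[C:1](Br)[O:8][S:7][C@H:4]1CC#N`. As drawn, from left to right, this step is a 1,3-dipolar cycloaddition of a sulfine (a thiocarbonyl oxide) to an alkyne.

Read the drawing slowly, atom by atom. The sulfine `N#CC/[CH:4]=[S+:7]/[O-:8]` has C4 doubly bonded to S7 and O8 singly bonded to S7; S7 carries a formal plus charge and O8 a formal minus charge. C4 also bears one hydrogen and the cyanomethyl group. The alkyne `C[C:6]#[C:1]Br` has C6 triply bonded to C1, with a methyl group on C6 and bromine on C1. The ring drawn on the right, `C[C:6]1=[C:1](Br)[O:8][S:7][C@H:4]1CC#N`, runs C4, S7, O8, C1, C6 and back to C4, and it carries no formal charges.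

Now count what the drawing demands. Two bonds form: C4-C6 links the carbon of the sulfine to the methyl-bearing carbon, and O8-C1 links the oxygen to the bromine-bearing carbon. C4-S7 drops to a single bond. C6-C1, drawn triple on the left, stands drawn double in the ring. C4 is a stereocentre in the ring, with S7, C6, the cyanomethyl group and hydrogen around it.

A drawing carries no energy and no distance; those come from the calculation. Energies are given in electronic energy at B3LYP-D3(BJ)/def2-SVP in the gas phase, unless something else is named, and a barrier is counted from the complex of the two partners. By bond order is meant the Wiberg bond order in the IAO basis, by charge the IAO charge.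

Where, then, does the transition state lie? The transition state comes at 36% of the stretch of the path in which the bonds change. Judged by how far the bond changes have come, the transition state is early. And how high does it stand? The calculation gives a 21.2 kcal/mol barrier in electronic energy above the complex of the two partners at B3LYP-D3(BJ)/def2-SVP in the gas phase. Beside it stands a 29.1 kcal/mol barrier in electronic energy above the complex of the two partners at ωB97M-V/def2-TZVP//B3LYP-D3(BJ)/def2-SVP in the gas phase. The path has a single stage.

The atoms to watch now are C4 and C6, with O8 and C1 beside them. How far apart do these two pairs stand further along the stretch? At 48% of the stretch of the path in which the bonds change the electronic energy at B3LYP-D3(BJ)/def2-SVP in the gas phase is 18.4 kcal/mol above the complex of the two partners, with C4-C6 at 2.12 Å (bond order 0.50), O8-C1 at 2.06 Å (0.42).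

The same two pairs deserve a second check. What bond orders do C4-C6 and O8-C1 reach toward the close of the stretch? At 97% of that stretch the energy is -38.6 kcal/mol, with C4-C6 at 1.61 Å (bond order 0.94), O8-C1 at 1.43 Å (1.00). The point at 97% of that stretch is not the path's end: its energy stands 22.4 kcal/mol above the minimum at the product end of the path. The calculation gives a -61.0 kcal/mol reaction energy in electronic energy between the minima at the two ends of the path at B3LYP-D3(BJ)/def2-SVP in the gas phase. Oxidised sulfur needs a larger basis than def2-SVP. B3LYP-D3(BJ)/def2-SVP puts this step's reaction energy too low: on the same geometries ωB97M-V/def2-TZVP gives -51.9 kcal/mol.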